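A student asks: which bonds change in `Fc1ccc(-c2ccc[n:6]c2)cc1.C[C:4](=[O:1])[O:5][OH:2]>>Fc1ccc(-c2ccc[n+:6]([O-:2])c2)cc1.C[C:4]([OH:1])=[O:5]`, and what is each molecule on the two sides?

Two bonds have to be made, N6-O2 and H2-O1, and two have to be broken, O2-H2 and O2-O5. As drawn, from left to right, this step is an oxidation of a pyridine at nitrogen to its N-oxide by a peracid.

Take the left side. The pyridine is a six-membered ring with N6 as its one nitrogen. N6 has two ring carbons as its neighbours and carries neither a hydrogen nor any other group. A ring carbon meta to N6 bears a phenyl ring, and that phenyl ring has a fluorine para to the link. The peracid is peracetic acid. Its C4 carries a methyl group, is doubly bonded to O1 and singly bonded to O5; O5 is bonded to O2, and O2 is bonded to H2.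

Now the right side. The pyridine ring has become its oxide: N6 carries O2, with a formal positive charge on N6 and a formal negative charge on O2, and N6 is the one partner that O2 has. O2 passes from O5 to N6, and H2 passes from O2 to O1. The second product is acetic acid. In it, C4-O1 drops to a single bond and O1 bears the former H2, while O5-C4 rises to a double bond, which makes O5 the carbonyl oxygen of the acid.

All energies are electronic energies in the gas phase; reaction energies are differences between the separate, relaxed molecules of the two sides; only the level of the energy changes: the geometries are those of B3LYP-D3(BJ)/def2-SVP. For this step the calculation gives a reaction energy of -25.6 kcal/mol at B3LYP-D3(BJ)/def2-SVP and of -24.8 kcal/mol at B3LYP-D3(BJ)/def2-TZVP; the shift is +0.8 kcal/mol. For this class (58 counted steps), the same change of level shifts the reaction energy by +0.9 kcal/mol in the median, by +0.8 kcal/mol to +1.5 kcal/mol in eight of ten; this step is among those counted and lies at the lower end of that span. For a further step of this class, add 0.9 kcal/mol to its reaction energy at B3LYP-D3(BJ)/def2-SVP to estimate the one at B3LYP-D3(BJ)/def2-TZVP, with a margin of 0.6 kcal/mol (how far the span above reaches from its median); the margin is on the shift between the two levels alone, not on how accurate either level is. For this step the rule yields -25.6 kcal/mol plus 0.9 kcal/mol, that is -24.7 kcal/mol; the value computed at B3LYP-D3(BJ)/def2-TZVP is -24.8 kcal/mol; the difference, 0.1 kcal/mol, is inside the margin.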